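Student: How does the five-membered ring in `C[c:6]1o[c:3](=O)[nH:8][c:7]1C` turn into the three-membered ring of `[H]/[N:8]=[C:7](\C)[C:6]1(C)O[C:3]1=O` in a single step?

Tutor: Which bonds have to change between the two drawings, and how far has each come at the saddle point? Let us read the structures. In the reactant, C3 is the carbonyl carbon of the ring. It holds the ring oxygen on one side and N8 on the other. C6 bears a methyl group and the same ring oxygen, and C7 bears the other methyl group and N8. In the product, C3, C6 and the oxygen make a ring of three atoms, and N8 has left C3.

That gives the list of changes. C3-C6 forms. N8-C3 breaks. N8-C7 rises to a double bond, and C6-C7 drops to a single bond. The four atoms C3, C6, C7 and N8 form a ring of four atoms at the transition state, with C3 held between C6 and N8.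

How long are the two contacts of C3 there? The calculation gives lengths of 1.81 Å for C3-C6 and 1.93 Å for N8-C3 at the transition state.

Lengths of two unlike bonds are awkward to set side by side, and bond orders serve here; the bond orders are of Wiberg's kind, in the IAO basis and the charges are IAO charges, at B3LYP-D3(BJ)/def2-SVP on the data set's geometries. The calculation finds a C3-C6 bond order of 0.41 at the transition state and an N8-C3 bond order of 0.43. Which of the two stands further along? Here at the transition state, C3-C6 is less advanced than N8-C3. In shares of the change, C3-C6 has made 44% of its change in bond order at the transition state, and N8-C3 has made 63% of its change in bond order.

What of the two bonds that only change their order? The calculation gives an N8-C7 bond order of 1.57 and a C6-C7 bond order of 1.24.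

Does the saddle point look like the reactant or like the product? By the calculation on average the two forming and breaking bonds stand at 53% of their change in bond order at the transition state, and this is a central transition state.

Now the energies, and a word on the convention: barriers are counted from the reactant as the data set optimised it on its own; unless something else is named they are given in electronic energy, in the gas phase, at B3LYP-D3/TZVP. The energies are the RGD1 data set's own, at B3LYP-D3/TZVP; the set assigned the saddle point to this reaction with a trained classifier and reports no path followed from it at a DFT level; bond orders and charges are ours, at B3LYP-D3(BJ)/def2-SVP on the data set's geometries.

How high is the climb? The calculation gives a barrier of 80.5 kcal/mol in electronic energy at B3LYP-D3/TZVP in the gas phase (above the reactant as the data set optimised it on its own).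

How do the two sides compare? The calculation gives a reaction energy of 39.1 kcal/mol in electronic energy at B3LYP-D3/TZVP in the gas phase (between the molecules of the two sides, each as the data set optimised it on its own).

And the way back? For that direction the calculation gives a 41.4 kcal/mol reverse barrier in electronic energy at B3LYP-D3/TZVP in the gas phase (above the product as the data set optimised it on its own).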